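`C[C:3]([O:7][C@H:6](c1ccc(O)cc1)[CH:4]=[CH2:9])=[CH2:1]`

Groups first, straight from the drawing. C3 carries a methyl group, is double-bonded to the methylene end C1 and is joined to O7. On the far side of O7, C6 carries a hydrogen, a para-hydroxyphenyl ring and the vinyl group made of C4 and C9. The whole step as drawn: `C[C:3]([O:7][C@H:6](c1ccc(O)cc1)[CH:4]=[CH2:9])=[CH2:1]>>C[C:3](=[O:7])[CH2:1][CH2:9]/[CH:4]=[CH:6]\c1ccc(O)cc1`.

Reading across the arrow, C1-C9 forms and O7-C6 breaks. C3-O7 rises to a double bond, and so does C6-C4. C1-C3 drops to a single bond, and so does C4-C9. On the right stands a ketone at C3, and its chain ends in a cis alkene between C4 and C6 that carries the ring on C6. The step drawn here, read from left to right, is a Claisen-type [3,3]-sigmatropic rearrangement of an allyl vinyl or allyl aryl ether, sulfide or amine. In the calculation the saddle point is a chair: C1, C3, O7, C6, C4 and C9 form a ring of six atoms.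

Now what one would expect from the structures alone. The forecaster pictured a partial positive charge building up on C6 during the stretch of O7-C6. The forecaster reasoned that the electron-rich ring on C6 should stabilize that charge and that the barrier should come out under that of the unsubstituted parent ether. The forecaster expected a cost from the cis alkene, since the ring would have to sit pseudo-axially on the chair. For the overall energy, the forecaster reasoned that trading a carbon-oxygen single bond and a carbon-carbon double bond for a carbon-oxygen double bond and a carbon-carbon single bond should make the step run strongly downhill. The forecaster expected conjugation between the new alkene and the ring to add to that, and it thought that the cis geometry would give some of that back through twisting.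

Now the height of the climb. Unless the sentence names something else, read every energy as electronic energy at ωB97M-V/def2-TZVP on geometries from B3LYP-D3(BJ)/def2-SVP in the gas phase and every barrier as measured from the reactant at its lowest located minimum. For this saddle point the calculation gives a barrier of 31.8 kcal/mol above the reactant at its lowest located minimum, in electronic energy at ωB97M-V/def2-TZVP//B3LYP-D3(BJ)/def2-SVP in the gas phase. The blind forecast of 26.0 kcal/mol for the barrier in electronic energy above the reactant at its lowest located minimum at ωB97M-V/def2-TZVP//B3LYP-D3(BJ)/def2-SVP in the gas phase turned out 5.8 kcal/mol too low.

Next, the same geometries at other levels. One set of structures, the saddle point and the minima on both sides as optimised at B3LYP-D3(BJ)/def2-SVP, gives a barrier in electronic energy above the reactant at its lowest located minimum in the gas phase of 24.8 kcal/mol at B3LYP-D3(BJ)/def2-SVP, 26.8 kcal/mol at B3LYP/6-31G(d), 23.8 kcal/mol at B3LYP-D3(BJ)/def2-TZVP, 30.1 kcal/mol at ωB97X-D/6-311+G(d,p) and 31.8 kcal/mol at ωB97M-V/def2-TZVP. Set against the geometry's own level, from B3LYP-D3(BJ)/def2-SVP to B3LYP/6-31G(d)//B3LYP-D3(BJ)/def2-SVP the barrier, counted from the reactant at its lowest located minimum, rises by 2.0 kcal/mol; both barriers are in electronic energy in the gas phase. In the second comparison, from B3LYP-D3(BJ)/def2-SVP to B3LYP-D3(BJ)/def2-TZVP//B3LYP-D3(BJ)/def2-SVP the barrier, counted from the reactant at its lowest located minimum, moves by 1.0 kcal/mol: the two values count as about the same; both barriers are in electronic energy in the gas phase. In the third, from B3LYP-D3(BJ)/def2-SVP to ωB97X-D/6-311+G(d,p)//B3LYP-D3(BJ)/def2-SVP the barrier, counted from the reactant at its lowest located minimum, rises by 5.3 kcal/mol; both barriers are in electronic energy in the gas phase.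

Solvent comes last, one pair of continuum models for each of two solvents. Going from the gas phase to a conductor-like polarizable continuum model of acetonitrile at B3LYP-D3(BJ)/def2-SVP, in electronic energy, moves the barrier, counted from the reactant at its lowest located minimum, by 0.7 kcal/mol: the two values count as about the same, and going from the gas phase to the SMD (solvation model based on density) continuum model of acetonitrile at B3LYP-D3(BJ)/def2-SVP, in electronic energy, moves the barrier, counted from the reactant at its lowest located minimum, by 0.6 kcal/mol: the two values count as about the same. For the second solvent, going from the gas phase to a conductor-like polarizable continuum model of toluene at B3LYP-D3(BJ)/def2-SVP, in electronic energy, moves the barrier, counted from the reactant at its lowest located minimum, by 0.3 kcal/mol: the two values count as about the same, and going from the gas phase to the SMD (solvation model based on density) continuum model of toluene at B3LYP-D3(BJ)/def2-SVP, in electronic energy, moves the barrier, counted from the reactant at its lowest located minimum, by 0.7 kcal/mol: the two values count as about the same.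

Where the step leads comes next. The path shows a reaction energy of -28.3 kcal/mol between the minima at the two ends of the path, in electronic energy at ωB97M-V/def2-TZVP//B3LYP-D3(BJ)/def2-SVP in the gas phase. The geometry's own level has a reaction energy of -28.2 kcal/mol between the minima at the two ends of the path, in electronic energy at B3LYP-D3(BJ)/def2-SVP in the gas phase. The step also carries a reaction energy of -20.2 kcal/mol between the reactant and the product, each at its lowest located minimum, in electronic energy at ωB97M-V/def2-TZVP//B3LYP-D3(BJ)/def2-SVP in the gas phase. The blind forecast of -21.0 kcal/mol for the reaction energy in electronic energy between the reactant and the product, each at its lowest located minimum at ωB97M-V/def2-TZVP//B3LYP-D3(BJ)/def2-SVP in the gas phase turned out 0.8 kcal/mol too low, which counts as a hit.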